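`Br[C:8]#[N+:7][O-:9].O=C1C=CC(=O)N1C[CH:2]=[CH2:4]`

Five atoms make up the ring in which the bonds change at the saddle point: C2 and C4 of the allyl group, and C8, N7 and O9 of the bromonitrile oxide. The two molecules are `Br[C:8]#[N+:7][O-:9]` and `O=C1C=CC(=O)N1C[CH:2]=[CH2:4]`. In the drawn oxide, C8 carries the bromine and is joined to N7 by a triple bond, while N7 bears a formal positive charge and O9 a formal negative one. In the imide, the terminal double bond C2-C4 hangs from the ring nitrogen through a methylene group, and the maleimide ring holds a double bond of its own that takes no part in this step.

Two new bonds are needed to reach `O=C1C=CC(=O)N1C[C@H:2]1[C:8](Br)=[N:7][O:9][CH2:4]1`. C8-C2 forms at the inner carbon of the allyl group, and O9-C4 forms at its terminal methylene end. C2-C4 drops to a single bond, and C8-N7 drops to a double bond. The bromine remains on C8, and C2 becomes a stereocentre of the product, which holds a new ring of five members as drawn.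

The structures tell which bonds change; they are silent on the energy. How high is the saddle point above the two molecules, and how does the answer depend on the level at which it is asked? A convention comes before any value: the level is B3LYP-D3(BJ)/def2-SVP in the gas phase and the energies are given in electronic energy, unless something else is named; a barrier is counted from the separated molecules. All stationary points were optimised at that level, and every other level is a single point on those structures.

At the geometry's own level the cycloaddition has a barrier of 4.2 kcal/mol in electronic energy above the separated molecules at B3LYP-D3(BJ)/def2-SVP in the gas phase. Its companion on the product side is a reaction energy in electronic energy between the separate, relaxed molecules of the two sides at B3LYP-D3(BJ)/def2-SVP in the gas phase that comes to -53.0 kcal/mol.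

What does the same hybrid give when its name lacks the correction term? The result is a barrier of 12.6 kcal/mol in electronic energy above the separated molecules at B3LYP/def2-SVP//B3LYP-D3(BJ)/def2-SVP in the gas phase. As for the difference, set against B3LYP-D3(BJ)/def2-SVP, B3LYP/def2-SVP//B3LYP-D3(BJ)/def2-SVP raises the barrier, counted from the separated molecules, by 8.4 kcal/mol, both in electronic energy in the gas phase. For the whole step this level yields a reaction energy in electronic energy between the separate, relaxed molecules of the two sides at B3LYP/def2-SVP//B3LYP-D3(BJ)/def2-SVP in the gas phase that comes to -44.3 kcal/mol.

Next in order of names comes the level with the same basis set and correction. It returns a barrier of 5.3 kcal/mol in electronic energy above the separated molecules at PBE0-D3(BJ)/def2-SVP//B3LYP-D3(BJ)/def2-SVP in the gas phase. Here, set against B3LYP-D3(BJ)/def2-SVP, PBE0-D3(BJ)/def2-SVP//B3LYP-D3(BJ)/def2-SVP raises the barrier, counted from the separated molecules, by 1.1 kcal/mol, both in electronic energy in the gas phase. The step as a whole has a reaction energy in electronic energy between the separate, relaxed molecules of the two sides at PBE0-D3(BJ)/def2-SVP//B3LYP-D3(BJ)/def2-SVP in the gas phase that comes to -58.9 kcal/mol.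

The remaining level differs in both parts of its name. The computed value is a barrier of 12.1 kcal/mol in electronic energy above the separated molecules at ωB97X-D/def2-TZVP//B3LYP-D3(BJ)/def2-SVP in the gas phase. For the step from reactants to product it provides a reaction energy in electronic energy between the separate, relaxed molecules of the two sides at ωB97X-D/def2-TZVP//B3LYP-D3(BJ)/def2-SVP in the gas phase that comes to -53.4 kcal/mol. For the saddle point, set against B3LYP-D3(BJ)/def2-SVP, ωB97X-D/def2-TZVP//B3LYP-D3(BJ)/def2-SVP raises the barrier, counted from the separated molecules, by 7.9 kcal/mol, both in electronic energy in the gas phase.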